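Let us begin with what the forecaster had and what it lacked. It had the structures, the bonds that change, the level, the medium and the question; it had no number from the calculation, no energy, no length and no charge. We stand where it stood and write the step on the board: `[BH3-:1][NH3+:4].FC(F)[C:9](c1ccc(Br)cc1)=[O:8]>>[BH2:1][NH2:4].FC(F)[C@@H:9](c1ccc(Br)cc1)[OH:8]`. As drawn, from left to right, this step is a transfer of two hydrogens from an amine borane to a carbonyl group. Partner A is `[BH3-:1][NH3+:4]`, which bears B1, H1, N4 and H4, and partner B is `[O:8]=[C:9](c1ccc(Br)cc1)C(F)F`, which bears O8 and C9.

Let us read the drawing slowly. In partner A, B1 carries H1, N4 carries H4, and B1 and N4 are joined to each other. In partner B, C9 is double-bonded to O8 and also carries a difluoromethyl group and a bromophenyl ring. On the right of the arrow, the former H1 sits on C9 and the former H4 sits on O8. Two bonds form, H1-C9 and H4-O8, and two break, B1-H1 and H4-N4. C9-O8 drops to a single bond, and partner B ends as an alcohol. Those are facts of the drawing. What the step costs, and what its transition state looks like, the drawing leaves open.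

From here the forecaster reasoned forward. It reasoned that the difluoromethyl group should pull electron density strongly from C9. The forecaster concluded that this activated carbonyl should ease the barrier. The forecaster expected the oxygen to become more basic as the hydride arrives. It expected the proton to leave N4 only then, so the proton transfer should trail the hydride transfer at the saddle point. The forecaster pictured B1-H1 at the saddle point as stretched beyond its normal length and still unbroken. It expected H4-O8 to remain long, since the proton should trail. The forecaster judged that the hydride would be well on its way while the proton would be beginning to move. It concluded that the transition state should be central overall.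

Now we turn to the calculation. Energies are given in electronic energy at B3LYP-D3(BJ)/def2-TZVP//B3LYP-D3(BJ)/def2-SVP in the gas phase, unless something else is named, and a barrier is counted from the separated molecules. We fix the two ends of the step before we ask about the pass between them. Between the two ends stands a -22.9 kcal/mol reaction energy in electronic energy between the separate, relaxed molecules of the two sides at B3LYP-D3(BJ)/def2-TZVP//B3LYP-D3(BJ)/def2-SVP in the gas phase. How high is the pass? The computed profile has a barrier in electronic energy above the separated molecules at B3LYP-D3(BJ)/def2-TZVP//B3LYP-D3(BJ)/def2-SVP in the gas phase that comes to 2.0 kcal/mol. The blind forecast of 17.0 kcal/mol for the barrier in electronic energy above the separated molecules at B3LYP-D3(BJ)/def2-TZVP//B3LYP-D3(BJ)/def2-SVP in the gas phase was 15.0 kcal/mol too high.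

What goes into that pass? We look at the two partners as they stand at the saddle point. The electronic distortion energy of partner A at B3LYP-D3(BJ)/def2-SVP in the gas phase, 16.5 kcal/mol, and that of partner B, 16.5 kcal/mol, are about the same. Set against that cost is an electronic interaction energy of -35.8 kcal/mol between the two distorted partners at the transition state at B3LYP-D3(BJ)/def2-SVP in the gas phase. Next come the frontier orbitals. The gap from the HOMO of partner A to the LUMO of partner B at B3LYP-D3(BJ)/def2-SVP, 4.9 eV, is smaller than the gap from the HOMO of partner B to the LUMO of partner A at B3LYP-D3(BJ)/def2-SVP, 7.4 eV.

Now the geometry of the saddle point, bond by bond, starting at boron. The path carries us from a B1-H1 distance of 1.23 Å at the reactant end of the path to a B1-H1 distance of 1.36 Å at the transition state. The forecast of 1.40 Å for B1-H1 was 0.04 Å too long, which counts as a hit. Then we go across to the oxygen. At O8 the optimised structures give an H4-O8 distance of 0.97 Å at the product end of the path and an H4-O8 distance of 1.43 Å at the transition state. The forecast of 1.50 Å for H4-O8 was 0.07 Å too long, which counts as a hit. The two other changing bonds stand beside these, with an H1-C9 distance of 1.41 Å and an H4-N4 distance of 1.12 Å.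

We need one more convention for the last question. By bond order is meant the Wiberg bond order in the IAO basis, by charge the IAO charge, at B3LYP-D3(BJ)/def2-SVP. Between the partners, partner A has given up 0.30 e of charge at the transition state, and partner B has taken up 0.30 e of charge at the transition state. How far has each bond come on its way? At boron and carbon, B1-H1 stands at 46% of its change in bond order at the transition state, and H1-C9 stands at 42% of its change in bond order. At nitrogen and oxygen, H4-N4 stands at 25% of its change in bond order, and H4-O8 stands at 26% of its change in bond order. Along the path the bonds change in one stage, with a synchronicity of 0.82 at the transition state. On average the four forming and breaking bonds stand at 35% of their change in bond order at the transition state. The blind forecast that the transition state would be central does not hold: this is an early transition state.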